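In `C[O-:6]` the negative formal charge sits on O6, an oxygen that carries one methyl group. In `C[CH2:3][Br:4]` the carbon C3 is a methylene that bears the bromine Br4 and one methyl group. The drawn reaction `C[O-:6].C[CH2:3][Br:4]>>C[O:6][CH2:3]C.[Br-:4]` asks for two changes: O6-C3 forms and C3-Br4 breaks, which leaves the ether `CCOC` and the anion `[Br-]`.

The forecaster pictured an attack of the oxygen opposite the leaving bromine, with inversion at the carbon. It reasoned that a primary carbon with only a methyl neighbour would offer an open approach. The forecaster judged the anion to be a strong nucleophile and bromide a good leaving group. It reasoned that the polar medium should stabilise the concentrated charge of the free anion, and that spreading this charge at the saddle point should cost energy. For the reaction energy the forecaster argued that a strong bond to oxygen would replace a weak bond to bromine, and that the charge would be more comfortable on the large halide. It thought that the good stabilisation of the compact anion by the medium would offset part of this release.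

An energy needs a convention, and here the level is ωB97M-V/def2-TZVP//B3LYP-D3(BJ)/ma-def2-SVP (with p functions on hydrogen) in a conductor-like polarizable continuum model of acetonitrile and the energies are given in electronic energy, unless something else is named; a barrier is counted from the separated molecules; the geometries were optimised in that medium too. For the saddle point the calculation finds a barrier of 4.2 kcal/mol in electronic energy above the separated molecules at ωB97M-V/def2-TZVP//B3LYP-D3(BJ)/ma-def2-SVP (with p functions on hydrogen) in a conductor-like polarizable continuum model of acetonitrile. On the height of the climb, the blind forecast of 21.0 kcal/mol for the barrier in electronic energy above the separated molecules at ωB97M-V/def2-TZVP//B3LYP-D3(BJ)/ma-def2-SVP (with p functions on hydrogen) in a conductor-like polarizable continuum model of acetonitrile was 16.8 kcal/mol too high. Across the whole step there is a reaction energy in electronic energy between the separate, relaxed molecules of the two sides at ωB97M-V/def2-TZVP//B3LYP-D3(BJ)/ma-def2-SVP (with p functions on hydrogen) in a conductor-like polarizable continuum model of acetonitrile that comes to -56.3 kcal/mol. The blind forecast of -30.0 kcal/mol for the reaction energy in electronic energy between the separate, relaxed molecules of the two sides at ωB97M-V/def2-TZVP//B3LYP-D3(BJ)/ma-def2-SVP (with p functions on hydrogen) in a conductor-like polarizable continuum model of acetonitrile was 26.3 kcal/mol too high.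

The same saddle point carries other numbers once the kind of energy changes. As the opening correction, going from electronic energy to electronic energy with zero-point energy at B3LYP-D3(BJ)/ma-def2-SVP (with p functions on hydrogen) in a conductor-like polarizable continuum model of acetonitrile moves the barrier, counted from the separated molecules, by 0.4 kcal/mol, which counts as about the same. The enthalpy of activation is the difference in enthalpy between the transition state and the chosen starting point, that is, the electronic energy with zero-point and thermal terms added. Along this line, going from electronic energy to enthalpy at B3LYP-D3(BJ)/ma-def2-SVP (with p functions on hydrogen) in a conductor-like polarizable continuum model of acetonitrile moves the barrier, counted from the separated molecules, by 0.5 kcal/mol, which counts as about the same. With the free energy comes a barrier of 13.0 kcal/mol in free energy (harmonic, 1 atm) above the separated molecules at ωB97M-V/def2-TZVP//B3LYP-D3(BJ)/ma-def2-SVP (with p functions on hydrogen) in a conductor-like polarizable continuum model of acetonitrile. The treatment of the low modes leads to a barrier of 13.8 kcal/mol in free energy (low modes after Grimme, 1 atm) above the separated molecules at ωB97M-V/def2-TZVP//B3LYP-D3(BJ)/ma-def2-SVP (with p functions on hydrogen) in a conductor-like polarizable continuum model of acetonitrile. The other standard state yields a barrier of 11.1 kcal/mol in free energy (harmonic, 1 M) above the separated molecules at ωB97M-V/def2-TZVP//B3LYP-D3(BJ)/ma-def2-SVP (with p functions on hydrogen) in a conductor-like polarizable continuum model of acetonitrile.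

The remaining choice is the starting point of the count. The two partners can form a complex ahead of the saddle point, and from it the optimised structures give a barrier of 6.5 kcal/mol in electronic energy above the complex of the two partners at ωB97M-V/def2-TZVP//B3LYP-D3(BJ)/ma-def2-SVP (with p functions on hydrogen) in a conductor-like polarizable continuum model of acetonitrile. The free energy from that zero is a barrier of 8.8 kcal/mol in free energy (harmonic, 1 atm) above the complex of the two partners at ωB97M-V/def2-TZVP//B3LYP-D3(BJ)/ma-def2-SVP (with p functions on hydrogen) in a conductor-like polarizable continuum model of acetonitrile. At the level of the geometries, counted from the complex of the two partners the barrier in electronic energy at B3LYP-D3(BJ)/ma-def2-SVP (with p functions on hydrogen) in a conductor-like polarizable continuum model of acetonitrile is 1.5 kcal/mol higher than counted from the separated molecules. One caution: in a basis of this size each partner borrows the other's basis functions once the two are close, which lowers the complex and the transition state by a few kcal/mol against the separated molecules (basis-set superposition).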